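Look at the step as drawn: `[H]/N=C(/[CH:5]=[O:3])[C:7](O)([OH:8])[C:4](N)=O>>[H]/N=C(/[CH:5]([OH:3])[C:4](N)=O)[C:7](O)=[O:8]`. The steps classed with this one are steps that start from one molecule, taken from two public data sets and computed anew; they share one pattern of bonds with it: a carbon-carbon bond forms, a hydrogen-oxygen bond forms, a carbon-carbon bond breaks, a hydrogen-oxygen bond breaks, a carbon-oxygen single bond becomes a double bond and a carbon-oxygen double bond becomes a single bond. Membership goes by the changing bonds and by which of them share an atom, not by what else the molecule bears; the largest member has 10 non-hydrogen atoms.

Two bonds have to be made here, C5-C4 and O3-H8, and two have to be broken, C7-C4 and O8-H8. What are you looking at on the left of the arrow? One neutral open-chain molecule, built on a central imine carbon whose nitrogen bears a single hydrogen. That imine carbon has two carbon neighbours, C5 and C7. C5 is an aldehyde carbon: it bears one hydrogen and has a double bond to O3. C7 is the carbon of a geminal diol: it bears two hydroxyl groups, and one of them is O8 with its hydrogen H8. The remaining bond of C7 is C7-C4. And what is C4? It is the carbon of a primary amide group, so it bears an amino group and a carbonyl oxygen.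

Which carbon-oxygen bonds change their order? There are two of them: C5-O3 drops to a single bond, and C7-O8 rises to a double bond. Where do the reacting atoms stand at the saddle point? C7, C4, C5, O3, H8 and O8 form a ring of six atoms there. What is new on the right of the arrow? C5 is now an alcohol carbon, bearing the hydroxyl group of O3 and the former H8 as well as the amide group, and C7 is now the carbon of a carboxylic acid, with O8 as its carbonyl oxygen.

In this class one molecule passes through the saddle point; level, geometries and harmonic frequencies: B3LYP-D3(BJ)/def2-SVP; an ideal gas, 298.15 K, 1 atm; barriers count from the minimum at the reactant end of the path. From electronic to Gibbs free energy a barrier adds three changes: zero-point energy, thermal enthalpy, and entropy times minus the temperature. This step's barrier: 46.5 kcal/mol in electronic energy, 43.2 kcal/mol in free energy; the correction is -3.3 kcal/mol. Taken alone the entropy term amounts to -0.1 kcal/mol; with one molecule, translation is kept and rotation nearly so, and what changes is vibration. 162 steps counted for the class: a median correction of -2.6 kcal/mol, four in five between -4.0 kcal/mol and -1.5 kcal/mol; this step's correction lies inside that range. An estimate for a further step of the class: its electronic barrier with 2.6 kcal/mol taken off, give or take 1.4 kcal/mol; at least four counted steps in five bear that out. For this step the median correction gives 43.9 kcal/mol, the computed barrier 43.2 kcal/mol: a gap of 0.7 kcal/mol, inside the margin. B3LYP-D3(BJ)/def2-SVP puts this step's electronic barrier too low: on the same geometries ωB97M-V/def2-TZVP gives 54.6 kcal/mol.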